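At the reactant end of the path, before any bond has started to change, there are two separate molecules, and no atom of one is bonded to any atom of the other. The reaction as drawn runs `Fc1c(F)c(F)c([C:4]#[N+:9][S-:1])c(F)c1F.FC(F)(F)[C:7]#[CH:5]>>Fc1c(F)c(F)c(-[c:4]2[n:9][s:1][cH:5][c:7]2C(F)(F)F)c(F)c1F`. As drawn, from left to right, this step is a 1,3-dipolar cycloaddition of a nitrile sulfide to an alkyne.

The nitrile sulfide is a chain of three reacting heavy atoms, C4, N9 and S1. C4 and N9 are joined by a triple bond as drawn. N9 carries a formal positive charge. S1 is bonded to N9 alone and carries a formal negative charge. Beyond N9, C4 has one substituent, a pentafluorophenyl group. That group is a six-membered carbon ring with fluorine on five of its carbons, and the remaining ring carbon is the point of attachment. The alkyne is a terminal one, in which a triple bond joins C5 and C7. C5 bears a hydrogen atom. C7 bears a trifluoromethyl group, a carbon with three fluorines on it.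

Two new bonds form between the two molecules. C4-C7 forms between the nitrile carbon and the alkyne carbon that carries the trifluoromethyl group. S1-C5 forms between the sulfur and the alkyne carbon that carries the hydrogen. No bond breaks as drawn. C4-N9 and C7-C5 each still link the same two atoms, and each is drawn as a triple bond in the reactants and as a ring bond in the product. The nitrogen-sulfur bond is present on both sides of the reaction.

The product is one molecule with a five-membered ring of one nitrogen, one sulfur and three carbons. Read round that ring, the atoms run C4, N9, S1, C5, C7, and the new bond from C7 leads back to C4. The formal charges drawn on N9 and S1 are absent from the product. The pentafluorophenyl group stays on C4 and the trifluoromethyl group stays on C7, so the two groups now stand on neighbouring ring carbons. C5 keeps its hydrogen and is bonded to S1. N9 and S1 bear no substituent.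

A bond's progress is the share made of its change in Wiberg bond order from end to end of the path; the energies, electronic, in the gas phase, at B3LYP-D3(BJ)/def2-SVP, count from the complex of the two partners. The step has a barrier of 11.4 kcal/mol and a reaction energy of -76.6 kcal/mol. The saddle point has C4-C7 at 2.40 Å (bond order 0.19) and S1-C5 at 2.64 Å (bond order 0.26). The 205 steps of its class, computed alike, have a median of 18% for how far the two forming bonds have come at the saddle point, and eight of ten lie between 16% and 20%; here it is 18% on the mean: this step lies inside that span. Cut in two at their median reaction energy, -75.4 kcal/mol, these steps part so: the more downhill half has its saddle points at a median of 17%, the other half at 19%: in this class the bonds have come less far at the saddle points of the more downhill steps; this step is of the more downhill half. Three classes, computed alike and ordered by their median reaction energies, each with that median and, behind it, the median of how far the bonds have come at its saddle points: this step's class, 205 steps: -75.4 kcal/mol, 18%; a hetero-Diels-Alder reaction of a diene with a heterodienophile, 614 steps: -15.4 kcal/mol, 43%; an electrocyclic ring opening of a cyclobutenone to a vinylketene, 632 steps: -1.5 kcal/mol, 59%. A next step of this step's class has 2 points to allow for around the class's median: eight of ten or more of its steps keep within that; less far the more downhill that next step is. This step's reaction energy is better taken from ωB97M-V/def2-TZVP, which on the same geometries gives -87.5 kcal/mol. At ωB97M-V/def2-TZVP the median reaction energy for this step's class would be about -83 kcal/mol in place of -75.4 kcal/mol.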